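Which bond moves first in the step on the board? We write it out: `C[N:6]=[C:9]=[N:5]c1cccc(Cl)c1.[O:10]=[CH:4][OH:1]>>C/[N:6]=[C:9](/[NH:5]c1cccc(Cl)c1)[O:10][CH:4]=[O:1]`. The step drawn here, read from left to right, is an addition of a carboxylic acid to a carbodiimide over a ring of six, giving the O-acylisourea. Partner A is `C[N:6]=[C:9]=[N:5]c1cccc(Cl)c1`, which bears N5, N6 and C9, and partner B is `[O:10]=[CH:4][OH:1]`, which bears O1, H1, C4 and O10.

We read the drawing atom by atom. In partner A, C9 stands between two nitrogens and is drawn double to each of them. N6 carries a methyl group and N5 carries a chlorophenyl ring. In partner B, C4 carries a hydrogen, the doubly bonded O10 and the hydroxyl oxygen O1, which holds H1. Now we look across the arrow: N5 holds the former H1, O10 is bonded to C9, and O1 is the doubly bonded oxygen on C4. So two bonds form, N5-H1 and C9-O10, and one breaks, O1-H1. In the same step N5-C9 drops to a single bond, O10-C4 drops to a single bond and C4-O1 rises to a double bond.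

That leaves us with open questions. Does H1 travel on its own, or does O10 reach C9 along with it? Which partner hands charge to the other? What does it cost to bring each partner into shape, and how high is the climb?

We go to the saddle point. The optimised structure has a single imaginary frequency of 718i cm-1 and N5-H1 at 1.19 Å and C9-O10 at 2.08 Å and O1-H1 at 1.31 Å at the transition state. We hold these against the ends of the path, with O1-H1 measuring 1.00 Å at the reactant end of the path, N5-H1 measuring 1.02 Å at the product end of the path and C9-O10 measuring 1.42 Å.

Lengths alone leave us short of a common yardstick, and here we take one: bond orders are Wiberg bond orders in the IAO basis and charges are IAO charges, at B3LYP-D3(BJ)/def2-SVP. How far has each bond come? For the hydrogen in transit, O1-H1 has covered 57% of the way to its product bond order at the transition state and N5-H1 has covered 57% of the way to its product bond order. For the new bond to carbon, C9-O10 has covered 26% of the way to its product bond order. On the sequence of events, along the path O1-H1 changes before C9-O10, and along the path O1-H1 and N5-H1 change together. Where between the two ends does this structure stand? The saddle point is central, and along the path the bonds change in one stage.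

Now the charge. Partner A has given up 0.19 e of charge at the transition state, and partner B has taken up 0.19 e of charge at the transition state. For the frontier orbitals, the gap from the HOMO of partner B to the LUMO of partner A at B3LYP-D3(BJ)/def2-SVP, 7.0 eV, is larger than the gap from the HOMO of partner A to the LUMO of partner B at B3LYP-D3(BJ)/def2-SVP, 6.2 eV.

Energies come next, and what follows is electronic energy at ωB97M-V/def2-TZVP on geometries from B3LYP-D3(BJ)/def2-SVP in the gas phase, with each barrier counted from the complex of the two partners, wherever nothing else is named. Bending each partner into its shape at the saddle point has a price: the electronic distortion energy of partner A at B3LYP-D3(BJ)/def2-SVP in the gas phase, 14.7 kcal/mol, is smaller than that of partner B, 35.4 kcal/mol. Against that cost stands an electronic interaction energy of -49.1 kcal/mol between the two distorted partners at the transition state at B3LYP-D3(BJ)/def2-SVP in the gas phase.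

How high is the climb, then? The calculation gives a barrier of 17.2 kcal/mol in electronic energy above the complex of the two partners at ωB97M-V/def2-TZVP//B3LYP-D3(BJ)/def2-SVP in the gas phase. And where does the step end? It ends with a -5.2 kcal/mol reaction energy in electronic energy between the minima at the two ends of the path at ωB97M-V/def2-TZVP//B3LYP-D3(BJ)/def2-SVP in the gas phase.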